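Let us put the step on the board: `CC[CH2:2][S:8][S@:1](C(C)(C)C)=[O:4]>>CC[CH:2]=[S:8].CC(C)(C)[S:1][OH:4]`.

H2-O4 has to form, H2-C2 has to break and S8-S1 has to break: one new bond and two lost ones. Now the atoms around them. C2 is the carbon that carries the ethyl group, S8, H2 and a further hydrogen. S8 joins C2 to S1. S1 carries the tert-butyl group and O4, so O4 stands three bonds away from C2 along the chain, and H2 has to cross from C2 to O4. Two sulfur atoms sit side by side in the reactant, S1 bearing oxygen and S8 bearing carbon. Across the arrow, S1 keeps the tert-butyl group and S8 stays on C2. On the right, C2-S8 rises to a double bond in the thiocarbonyl compound, and S1-O4 drops to a single bond in the sulfenic acid, where the former H2 sits on O4. The reacting atoms C2, S8, S1, O4 and H2 make up a ring of five atoms at the transition state.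

As drawn, from left to right, this step is a syn elimination of a thiosulfinate over five centres, giving a thiocarbonyl compound and a sulfenic acid.

To walk the path we need our terms. Energies are given in electronic energy at B3LYP-D3(BJ)/def2-SVP in the gas phase and a barrier is counted from the minimum at the reactant end of the path, unless something else is named. The bond orders are of Wiberg's kind, in the IAO basis.

Our walk starts by reading H2 against O4 and C2, and S8 against S1: the point at 1% of the stretch of the path in which the bonds change has an electronic energy at B3LYP-D3(BJ)/def2-SVP in the gas phase of 2.9 kcal/mol above the minimum at the reactant end of the path, with 1.93 Å for H2-O4 (bond order 0.06), 1.11 Å for H2-C2 (0.88), 2.35 Å for S8-S1 (0.70).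

Do H2-C2 and H2-O4 change together, or one after the other? Along the path H2-C2 and H2-O4 change together. And at what stage of the stretch does each bond reach the midpoint of its change? H2-C2 has made half of its change by 43% of the stretch of the path in which the bonds change, H2-O4 has made half of its change by 44% of that stretch, and S8-S1 has made half of its change by 45% of that stretch.

Where does the transition state lie? 45% of that stretch lies before the transition state. How far along are H2-C2 and H2-O4 there? H2-C2 and H2-O4 are about equally far along at the transition state. And the three forming and breaking bonds as a group? The three forming and breaking bonds have made 55% of their change in bond order at the transition state, on average: by that measure (under 40% early, over 60% late) it is central; where it lies on the way, in per cent of the stretch, is another measure.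

How high is the barrier to that point? The calculation gives a barrier that comes to 17.4 kcal/mol in electronic energy above the minimum at the reactant end of the path at B3LYP-D3(BJ)/def2-SVP in the gas phase. Beside it stands a barrier that comes to 27.8 kcal/mol in electronic energy above the minimum at the reactant end of the path at ωB97M-V/def2-TZVP//B3LYP-D3(BJ)/def2-SVP in the gas phase.

There we read H2 against O4 and C2 once more, and S8 against S1: the point at 45% of the stretch of the path in which the bonds change has an electronic energy at B3LYP-D3(BJ)/def2-SVP in the gas phase of 17.4 kcal/mol above the minimum at the reactant end of the path, with 1.20 Å for H2-O4 (bond order 0.48), 1.40 Å for H2-C2 (0.41), 2.60 Å for S8-S1 (0.41).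

The point at 45% of that stretch is not the path's end: its energy stands 8.0 kcal/mol above the minimum at the product end of the path. The step as a whole carries a reaction energy that comes to 9.4 kcal/mol in electronic energy between the minima at the two ends of the path at B3LYP-D3(BJ)/def2-SVP in the gas phase. The def2-SVP basis is too small for the bonds of oxidised sulfur. On the same geometries the more reliable ωB97M-V/def2-TZVP gives this step a reaction energy of +17.3 kcal/mol.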